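Notes to self on `F[C@H:2]([CH2:9][CH:1]=[CH2:8])[CH:3]=[CH2:4]>>F/[CH:2]=[CH:3]/[CH2:4][CH2:8][CH:1]=[CH2:9]`. Start with what is drawn. The reactant `F[C@H:2]([CH2:9][CH:1]=[CH2:8])[CH:3]=[CH2:4]` has the fluorine on C2, a carbon with four single bonds that also carries one hydrogen. C2 is bonded to C3 of one vinyl group (C3 and C4) and to the methylene C9. C9 in turn is bonded to C1 of the other vinyl group (C1 and C8). So the chain runs C4, C3, C2, C9, C1, C8, with a terminal methylene at each end and the fluorine at an inner position.

In the product `F/[CH:2]=[CH:3]/[CH2:4][CH2:8][CH:1]=[CH2:9]` the fluorine is still on C2, but C2 is now an alkene carbon. Reading the two drawings against each other: C8-C4 forms, C9-C2 breaks. C2-C3 rises to a double bond and C3-C4 drops to a single bond. C1-C9 rises to a double bond and C8-C1 drops to a single bond. One bond forms, one breaks, and both double bonds move over by one position.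

At the saddle point the reacting atoms form a ring of six atoms, and its shape is a chair. That saddle point and the minima on both sides were optimised at B3LYP-D3(BJ)/def2-SVP in the gas phase; every other level named below is a single point on those structures.

Questions to keep open while reading on. How high is the barrier at the geometry's own level? What does each of the other levels give for it? What is the reaction energy from level to level? By how much does each barrier differ from the starting one?

Convention before any energy: barriers are counted from the reactant at its lowest located minimum; unless something else is named they are given in electronic energy, in the gas phase, at B3LYP-D3(BJ)/def2-SVP.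

For the climb to the chair saddle point, the barrier in electronic energy above the reactant at its lowest located minimum in the gas phase, always with the saddle point and the minima on both sides as optimised at B3LYP-D3(BJ)/def2-SVP, comes to 34.1 kcal/mol at B3LYP-D3(BJ)/def2-SVP, 37.9 kcal/mol at M06-2X/def2-SVP, 34.7 kcal/mol at PBE0-D3(BJ)/def2-SVP, 34.5 kcal/mol at PBE0-D3(BJ)/def2-TZVP and 40.2 kcal/mol at ωB97M-V/def2-SVP.

Now the reaction energies, same order of levels. The starting level has a 0.8 kcal/mol reaction energy in electronic energy between the separate, relaxed molecules of the two sides at B3LYP-D3(BJ)/def2-SVP in the gas phase. Next comes a 1.3 kcal/mol reaction energy in electronic energy between the separate, relaxed molecules of the two sides at M06-2X/def2-SVP//B3LYP-D3(BJ)/def2-SVP in the gas phase. Then there is a 0.2 kcal/mol reaction energy in electronic energy between the separate, relaxed molecules of the two sides at PBE0-D3(BJ)/def2-SVP//B3LYP-D3(BJ)/def2-SVP in the gas phase. With the other basis set the calculation finds a 0.2 kcal/mol reaction energy in electronic energy between the separate, relaxed molecules of the two sides at PBE0-D3(BJ)/def2-TZVP//B3LYP-D3(BJ)/def2-SVP in the gas phase. The remaining entry is a 1.3 kcal/mol reaction energy in electronic energy between the separate, relaxed molecules of the two sides at ωB97M-V/def2-SVP//B3LYP-D3(BJ)/def2-SVP in the gas phase.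

Finally the shifts of the barrier against the geometry's own level. Going from B3LYP-D3(BJ)/def2-SVP to M06-2X/def2-SVP//B3LYP-D3(BJ)/def2-SVP, in electronic energy in the gas phase, raises the barrier, counted from the reactant at its lowest located minimum, by 3.8 kcal/mol. Going from B3LYP-D3(BJ)/def2-SVP to PBE0-D3(BJ)/def2-SVP//B3LYP-D3(BJ)/def2-SVP, in electronic energy in the gas phase, moves the barrier, counted from the reactant at its lowest located minimum, by 0.7 kcal/mol, which counts as about the same. Going from B3LYP-D3(BJ)/def2-SVP to PBE0-D3(BJ)/def2-TZVP//B3LYP-D3(BJ)/def2-SVP, in electronic energy in the gas phase, moves the barrier, counted from the reactant at its lowest located minimum, by 0.4 kcal/mol, which counts as about the same. Going from B3LYP-D3(BJ)/def2-SVP to ωB97M-V/def2-SVP//B3LYP-D3(BJ)/def2-SVP, in electronic energy in the gas phase, raises the barrier, counted from the reactant at its lowest located minimum, by 6.1 kcal/mol.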